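How much energy does this step demand: `C[C@@]1(Cc2ccccc2CC1)C[C@H:7]1NC=NC1.c1cc2C(=O)[N:5](C(=O)c2cc1)[O:2]>>C1=NC[C:7](N1)C[C@]1(C)CCc2ccccc2C1.c1cc2c(C([N:5]([OH:2])C2=O)=O)cc1`? The reaction is a hydrogen atom transfer to the phthalimide N-oxyl radical. In the reactants as drawn, H7 is bonded to C7, and O2 is bonded to N5 alone. In the products, the former H7 is bonded to O2 and C7 has lost it. The bond H7-O2 forms and the bond C7-H7 breaks.

Which groups surround these atoms? C7 is a member of a five-membered ring that also holds a methylene group, two nitrogen atoms and the carbon between them. One of these nitrogen atoms is bonded directly to C7 and carries a hydrogen; the other is joined to the carbon between them by a double bond. Outside that ring, C7 carries a methylene group linked to a quaternary carbon. This carbon bears a methyl group and belongs to a six-membered ring fused to a benzene ring. In the phthalimide oxyl, N5 stands between two carbonyl groups, in a five-membered ring that is also fused to a benzene ring.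

How long are C7-H7 and H7-O2 at the saddle? And what of N5-O2, drawn as a single bond on both sides of the arrow? The substrate has a C7-H7 length of 1.10 Å at the path's reactant end. The transition state has H7-O2 at 1.37 Å and C7-H7 at 1.25 Å. On the product side, O2 carries the former H7, with an H7-O2 separation of 0.99 Å at the path's end. The bond N5-O2 shows N5-O2 of length 1.25 Å at the start of the path, N5-O2 at 1.32 Å at the transition state and N5-O2 at 1.36 Å at the path's end.

The energies remain. For these, the scale is gas-phase electronic energy, from the partners' complex. OrbMol v2 (a neural network potential) yielded geometries and energies. The potential approximates ωB97M-V with def2-TZVPD. Each electronic energy holds a correction from a small network taught on like steps at the potential's target DFT level. For the step as drawn, the computation returns an activation barrier of 16.1 kcal/mol. And where do the products lie? The step carries a 3.4 kcal/mol reaction energy, from the first minimum to the last, with the products together as one complex. The start is one located arrangement of the partners, in one conformer, which need not be the lowest. Electronic energies include no zero-point energy, while a hydrogen moves in this step. A hydrogen bond that is not drawn joins a hydrogen on nitrogen that stays on its atom to a carbonyl oxygen (two bonds from N5) at all three points.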